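Let us put the whole step on the board: `[CH3:5][OH:9].C1CC[C:3](=[O:2])C1>>[CH2:5]=[O:9].C1CC[CH:3]([OH:2])C1`. On the left, C5 carries three hydrogens, H5 among them, and the hydroxyl oxygen O9, which holds H9. In the other molecule, C3 is the carbonyl carbon of a five-membered ring, doubly bonded to O2, with a ring methylene group on either side. The step drawn here, read from left to right, is an uncatalysed transfer of two hydrogens from an alcohol to a carbonyl group.

Reading the two sides against each other, we see H5 leave C5 for C3 and H9 leave O9 for O2. So two bonds form, H5-C3 and H9-O2, and two break, H5-C5 and O9-H9. C5-O9 rises to a double bond, and C3-O2 drops to a single bond.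

The saddle point of this step and the minima on both sides are optimised at B3LYP-D3(BJ)/def2-SVP. Two further levels, B3LYP-D3(BJ)/def2-TZVP and M06-2X/def2-TZVP, are single points on those same geometries. Three questions stay open on the board. How high does this saddle point stand above the two molecules? How far does that height differ from one level to the next? And what energy lies between the two sides of the drawing?

Barriers are counted from the separated molecules; unless something else is named they are given in electronic energy, in the gas phase, at B3LYP-D3(BJ)/def2-SVP. We take the levels in the order their names suggest: the same functional with another basis set, then another functional with that basis set. With the basis set changed, set against B3LYP-D3(BJ)/def2-SVP, B3LYP-D3(BJ)/def2-TZVP//B3LYP-D3(BJ)/def2-SVP raises the barrier, counted from the separated molecules, by 5.0 kcal/mol, both in electronic energy in the gas phase. With the functional changed as well, set against B3LYP-D3(BJ)/def2-SVP, M06-2X/def2-TZVP//B3LYP-D3(BJ)/def2-SVP raises the barrier, counted from the separated molecules, by 7.5 kcal/mol, both in electronic energy in the gas phase.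

As for the heights themselves, the barrier in electronic energy above the separated molecules in the gas phase, always with the saddle point and the minima on both sides as optimised at B3LYP-D3(BJ)/def2-SVP, comes to 25.9 kcal/mol at B3LYP-D3(BJ)/def2-SVP, 30.9 kcal/mol at B3LYP-D3(BJ)/def2-TZVP and 33.4 kcal/mol at M06-2X/def2-TZVP.

Now the two sides of the drawing, in the same order of levels. The calculation finds an 11.6 kcal/mol reaction energy in electronic energy between the separate, relaxed molecules of the two sides at B3LYP-D3(BJ)/def2-SVP in the gas phase. The next name on the board carries a 13.0 kcal/mol reaction energy in electronic energy between the separate, relaxed molecules of the two sides at B3LYP-D3(BJ)/def2-TZVP//B3LYP-D3(BJ)/def2-SVP in the gas phase. The last one carries a 12.1 kcal/mol reaction energy in electronic energy between the separate, relaxed molecules of the two sides at M06-2X/def2-TZVP//B3LYP-D3(BJ)/def2-SVP in the gas phase.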